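Looking only at the drawing of `COc1cccc[n:2]1.N#C[CH2:3][Br:4]>>COc1cccc[n+:2]1[CH2:3]C#N.[Br-:4]`, how close can one come to the barrier and to the shape of the transition state?

Let us begin where the forecaster began, with the structures and nothing else. The forecaster thought that the cyano group beside C3 would make that methylene carbon strongly activated.

Before we follow that reasoning, let us get the drawing straight. The step drawn here, read from left to right, is a Menshutkin-type alkylation of an azine at nitrogen by an alkyl halide. Partner A is `COc1cccc[n:2]1`, which bears N2, and partner B is `N#C[CH2:3][Br:4]`, which bears C3 and Br4. Partner A has a ring of six atoms with a methoxy group on it, and that group stands on the ring carbon bonded to N2. In partner B, C3 bears both Br4 and the cyano group. The drawn step forms N2-C3 and breaks C3-Br4. On the product side N2 carries a formal positive charge, and Br4 appears as bromide with a formal negative charge.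

Now back to the forecaster's line of thought. It reasoned that the cyano group would withdraw electron density and delocalize the negative charge on C3 at the transition state. That should lower the barrier. The forecaster expected bromide to be a good leaving group. It thought that the methoxy group would make N2 somewhat less basic. The forecaster judged that a primary methylene should still be easy to approach. It assumed that the surrounding polar medium would stabilise the developing charge considerably. The forecaster concluded that these points should allow one figure for the barrier above the complex of the two partners.

For the geometry, the forecaster pictured a fairly symmetric transition state. It expected N2-C3 to be stretched well beyond its product value, and it expected C3-Br4 to be moderately elongated from its normal value. It reasoned that charge separation would lag and that the ionic product would be strongly stabilised by the medium. The transition state should therefore sit close to the middle of the path, and the forecaster concluded that it would be central.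

Now let us take the calculation, one item at a time. Energies are given in electronic energy at PBE0-D3(BJ)/def2-TZVP//B3LYP-D3(BJ)/ma-def2-SVP (with p functions on hydrogen) in a conductor-like polarizable continuum model of acetonitrile, unless something else is named, and a barrier is counted from the complex of the two partners; the geometries were optimised in that medium too. We start with geometry, because you can picture it directly. The path has a single stage, and its saddle point has a single imaginary frequency of 478i cm-1.

Take the bond that breaks. In the calculation the path opens with C3-Br4 at 1.97 Å at the reactant end of the path. The saddle point shows C3-Br4 at 2.44 Å at the transition state. The forecast of 2.42 Å for C3-Br4 is 0.02 Å shorter than the calculated value and counts as a hit.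

Now take the bond that forms. The path closes with N2-C3 at 1.48 Å at the product end of the path. Back at the saddle point, the optimised structure has N2-C3 at 2.13 Å at the transition state. The forecast of 2.10 Å for N2-C3 is 0.03 Å shorter than the calculated value and counts as a hit.

Lengths alone leave open how far each bond has come, so we need a second measure. Here, by bond order is meant the Wiberg bond order in the IAO basis, by charge the IAO charge, at B3LYP-D3(BJ)/ma-def2-SVP (with p functions on hydrogen). The transition state carries N2-C3 with a bond order of 0.33 at the transition state and C3-Br4 with a bond order of 0.50. Put as progress, N2-C3 stands at 34% of its change in bond order, and C3-Br4 stands at 50% of its change in bond order. The two forming and breaking bonds have made 42% of their change in bond order on average, and the structure has a synchronicity of 0.82 at the transition state. The motion across the saddle point adds one more view: of the stretching of the two forming and breaking bonds in the imaginary mode, N2-C3 makes up 53%. The blind forecast that the transition state would be central holds: the transition state is central.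

Next, look at the electrons. Nitrogen starts with a charge of -0.35 e on N2 at the reactant end of the path and reaches a charge of -0.20 e on N2 at the transition state. The bromine starts with a charge of -0.04 e on Br4 at the reactant end of the path and reaches a charge of -0.52 e on Br4 at the transition state. Counted by whole molecules, partner A has given up 0.33 e of charge at the transition state, and partner B has taken up 0.33 e of charge at the transition state.

What remains is the energy, and it helps to ask what each molecule pays to reach this shape. The electronic distortion energy of partner A at B3LYP-D3(BJ)/ma-def2-SVP (with p functions on hydrogen) in a conductor-like polarizable continuum model of acetonitrile, 1.6 kcal/mol, is smaller than that of partner B, 22.1 kcal/mol. Set against those costs is an electronic interaction energy of -12.6 kcal/mol between the two distorted partners at the transition state at B3LYP-D3(BJ)/ma-def2-SVP (with p functions on hydrogen) in a conductor-like polarizable continuum model of acetonitrile. The 1.6 kcal/mol of electronic energy to distort partner A, the 22.1 kcal/mol of electronic energy to distort partner B and the electronic interaction energy of -12.6 kcal/mol between them add up to the barrier of 11.1 kcal/mol in electronic energy above the separated molecules at B3LYP-D3(BJ)/ma-def2-SVP (with p functions on hydrogen) in a conductor-like polarizable continuum model of acetonitrile.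

Across the whole step, the calculation arrives at a -16.3 kcal/mol reaction energy in electronic energy between the minima at the two ends of the path at PBE0-D3(BJ)/def2-TZVP//B3LYP-D3(BJ)/ma-def2-SVP (with p functions on hydrogen) in a conductor-like polarizable continuum model of acetonitrile.

That leaves the figure you asked about, and for it the path has a barrier in electronic energy above the complex of the two partners at PBE0-D3(BJ)/def2-TZVP//B3LYP-D3(BJ)/ma-def2-SVP (with p functions on hydrogen) in a conductor-like polarizable continuum model of acetonitrile that comes to 17.4 kcal/mol. The blind forecast of 18.0 kcal/mol for the barrier in electronic energy above the complex of the two partners at PBE0-D3(BJ)/def2-TZVP//B3LYP-D3(BJ)/ma-def2-SVP (with p functions on hydrogen) in a conductor-like polarizable continuum model of acetonitrile lies 0.6 kcal/mol over the calculated value and counts as a hit.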